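`N#Cc1cccc([N:1]=[N+:9]=[N-:8])c1.CS(=O)(=O)[C:6](C)=[CH2:7]`

Let us start with what stands on the board. N1 of the azide carries an aryl ring with a cyano group, N9 is the central nitrogen, and N8 is the bare terminal one. On the alkene, C6 bears a methyl group and a methylsulfonyl group, while C7 is a plain methylene end. We write the step as `N#Cc1cccc([N:1]=[N+:9]=[N-:8])c1.CS(=O)(=O)[C:6](C)=[CH2:7]>>CS(=O)(=O)[C@:6]1(C)[N:8]=[N:9][N:1](c2cccc(C#N)c2)[CH2:7]1`. The step drawn here, read from left to right, is a 1,3-dipolar cycloaddition of an azide to an alkene. The new bonds are N1-C7 and N8-C6. The drawn product holds a five-membered ring.

How high should the climb be, from these structures alone? The forecaster reasoned that the sulfonyl group would make the alkene electron-poor, with C7 as its best acceptor site. It reasoned that N1 would be the best donor site of the azide. The forecaster expected the methyl group on C6 to raise the barrier somewhat. It thought that azide additions to alkenes were sluggish because the linear azide had to bend. The forecaster reasoned that trading pi bonds for sigma bonds in a new ring would release energy. It expected the lost conjugation of the sulfonyl group and the quaternary centre at C6 to cost some of that.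

Now we need a number for the saddle point. Here the level is ωB97M-V/def2-TZVP//B3LYP-D3(BJ)/def2-SVP in the gas phase, energies are told in electronic energy and a barrier is measured from the separated molecules, save where something else is named. The calculation gives an 18.5 kcal/mol barrier at ωB97M-V/def2-TZVP//B3LYP-D3(BJ)/def2-SVP in the gas phase, in electronic energy, above the separated molecules. The blind forecast of 18.0 kcal/mol for the barrier in electronic energy above the separated molecules at ωB97M-V/def2-TZVP//B3LYP-D3(BJ)/def2-SVP in the gas phase was 0.5 kcal/mol too low, which counts as a hit.

That is the bare electronic energy, and we can now walk through the other kinds of energy one at a time. Zero-point energy is the vibrational energy that a molecule keeps even in its lowest vibrational state. With that term included, we arrive at a 19.3 kcal/mol barrier at ωB97M-V/def2-TZVP//B3LYP-D3(BJ)/def2-SVP in the gas phase, in electronic energy with zero-point energy, above the separated molecules. The next entry on our board is a 19.0 kcal/mol barrier at ωB97M-V/def2-TZVP//B3LYP-D3(BJ)/def2-SVP in the gas phase, in enthalpy, above the separated molecules. Then we write down a 31.4 kcal/mol barrier at ωB97M-V/def2-TZVP//B3LYP-D3(BJ)/def2-SVP in the gas phase, in free energy (harmonic, 1 atm), above the separated molecules. Another treatment of the low modes leaves us with a 33.2 kcal/mol barrier at ωB97M-V/def2-TZVP//B3LYP-D3(BJ)/def2-SVP in the gas phase, in free energy (low modes after Grimme, 1 atm), above the separated molecules. The standard state is our last setting, and it brings a 29.5 kcal/mol barrier at ωB97M-V/def2-TZVP//B3LYP-D3(BJ)/def2-SVP in the gas phase, in free energy (harmonic, 1 M), above the separated molecules and a 31.3 kcal/mol barrier at ωB97M-V/def2-TZVP//B3LYP-D3(BJ)/def2-SVP in the gas phase, in free energy (low modes after Grimme, 1 M), above the separated molecules.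

So far we have counted from the separated molecules. Let us now move our zero to the minimum at the reactant end of the path, where the two molecules sit as a pair. From that starting point we find a 24.0 kcal/mol barrier at ωB97M-V/def2-TZVP//B3LYP-D3(BJ)/def2-SVP in the gas phase, in electronic energy, above the complex of the two partners. Beside it we put a 25.3 kcal/mol barrier at ωB97M-V/def2-TZVP//B3LYP-D3(BJ)/def2-SVP in the gas phase, in free energy (harmonic, 1 atm), above the complex of the two partners. We add a 24.9 kcal/mol barrier at ωB97M-V/def2-TZVP//B3LYP-D3(BJ)/def2-SVP in the gas phase, in free energy (low modes after Grimme, 1 atm), above the complex of the two partners to the board as well.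

That leaves the question of where the step leads. The path ends with a -27.1 kcal/mol reaction energy at ωB97M-V/def2-TZVP//B3LYP-D3(BJ)/def2-SVP in the gas phase, in electronic energy, between the minima at the two ends of the path. We also have a -24.1 kcal/mol reaction energy at B3LYP-D3(BJ)/def2-SVP in the gas phase, in electronic energy, between the minima at the two ends of the path. We note a -32.8 kcal/mol reaction energy at ωB97M-V/def2-TZVP//B3LYP-D3(BJ)/def2-SVP in the gas phase, in electronic energy, between the separate, relaxed molecules of the two sides. As for the energy of the whole step, the blind forecast of -22.0 kcal/mol for the reaction energy in electronic energy between the separate, relaxed molecules of the two sides at ωB97M-V/def2-TZVP//B3LYP-D3(BJ)/def2-SVP in the gas phase was 10.8 kcal/mol too high.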